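The forecaster could see the drawn structures and the bonds that change, and it could see no number of the calculation. The step as drawn is `N(c1ccc(Cl)cc1)C(=O)[C@H]1C[N:5](C[C@@H]1c1ccc(/C=C/C(=O)Nc2ccccc2N)cc1)C(C)(CO)C.C(=C)[CH2:6][Br:9]>>C=C[CH2:6][N@@+:5]1(C(C)(C)CO)C[C@H](C(=O)Nc2ccc(Cl)cc2)[C@@H](c2ccc(/C=C/C(=O)Nc3ccccc3N)cc2)C1.[Br-:9]`. As drawn, the step is an SN2 attack on an alkyl halide by a tertiary amine. The substrate contains a five-membered ring with one nitrogen in it. That nitrogen is N5, and outside the ring it bears a carbon with two methyl groups and a hydroxymethyl arm. In the allyl bromide, C6 is bonded to Br9 and to the vinyl group. The N5-C6 bond forms and the C6-Br9 bond breaks. In the product, N5 bears four carbon substituents and a formal positive charge, and bromide appears as the anion.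

The forecaster reasoned that two neutral molecules must reach a strongly charge-separated transition state, and that this would make the barrier costly. It reasoned that the vinyl group beside C6 and the good leaving group should ease the barrier. Against this, the forecaster thought that the tertiary alkyl group on N5 should push the barrier up. The hydroxyl group on that arm was thought to interact with the departing bromide and offset part of the charge-separation penalty. The forecaster argued that joining two species should add a further free-energy cost to the electronic barrier. It expected C6-Br9 to be clearly stretched at the saddle point. It also expected N5-C6 to be somewhat longer there than in the ammonium ion, owing to the group on nitrogen.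

The source of the geometries and energies is a neural network potential named OrbMol v2. Counting starts at the isolated molecules, in gas-phase free energy (298 K, 1 atm, low modes treated after Grimme), if nothing else is said. In the calculation the two reactants face a 37.6 kcal/mol barrier. The blind guess of 27.0 kcal/mol for the barrier turned out 10.6 kcal/mol too low. The path was traced from a single starting conformer.

The next question concerns the geometry of the saddle point and the bonding within it. GFN2-xTB supplied the Wiberg bond orders and the charges. The calculation assigns an N5-C6 bond order of 0.28 at the transition state and a C6-Br9 bond order of 0.44. The three reacting atoms make an angle N5-C6-Br9 of 136° in the transition structure.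

That leaves the two distances. For the forming bond, the optimised structures show N5-C6 of length 1.55 Å at the product end of the path and N5-C6 at 2.16 Å at the transition state. The forecast of 2.05 Å for N5-C6 lay 0.11 Å too short. The breaking bond appears as C6-Br9 at 1.97 Å at the reactant end and C6-Br9 at 2.68 Å at the saddle point. The forecast of 2.50 Å for C6-Br9 proved 0.18 Å too short. The potential mimics ωB97M-V/def2-TZVPD.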